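In `C[C:4](C)=[CH2:9].N#C[CH:1]=O>>C[CH:4](C)[CH2:9][C:1](=O)C#N`, two methyl groups sit on C4, C9 is a methylene end, and a cyano group and a carbonyl oxygen sit on C1 beside H1. A carbon-carbon bond forms, a carbon-hydrogen bond forms, a carbon-hydrogen bond breaks and a carbon-carbon double bond becomes a single bond: this step and the other members of its class, steps that start from two molecules, taken from a public data set and computed anew, share this pattern of bonds. Of a structure only the changing bonds, and which of them have an atom in common, decide on membership; 10 non-hydrogen atoms is the largest member's size.

What are the two molecules? One is an alkene: its double bond joins C4, the carbon with the two methyl groups, to the methylene carbon C9. The other is an aldehyde: C1 is its carbonyl carbon, H1 is the aldehyde hydrogen, and the cyano group stands directly on C1.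

Which bonds change, and between which atoms? C1-H1 breaks, and H1 is taken up by the alkene carbon that has the methyl groups: C4-H1 forms. C9-C1 forms and joins the methylene end of the alkene to the carbonyl carbon. C4-C9 drops to a single bond.

How are the reacting atoms arranged at the transition state? C1, H1, C4 and C9 form a ring of four atoms there.

What is new in the product? C1 now bears C9 in place of H1, and C4 has become a saturated carbon that carries the former H1.

Gas phase, electronic energies, barriers from the separated molecules; the geometries come from B3LYP-D3(BJ)/def2-SVP.

From M06-2X/def2-TZVP to ωB97M-V/def2-TZVP this step's barrier goes from 40.5 kcal/mol to 40.3 kcal/mol: by -0.2 kcal/mol. Over 86 steps of the class, computed alike, that change has a median of -0.3 kcal/mol; its middle eight tenths run from -1.8 kcal/mol to +0.8 kcal/mol: this step lies inside that span. A small median move, -0.3 kcal/mol: the allowance is what to mind; take the barrier at M06-2X/def2-TZVP of a next step computed alike and add the median of its class; the barrier at ωB97M-V/def2-TZVP should lie within 1.5 kcal/mol of that: in the class itself that held for eight of ten or more of the steps. With nothing added this step's barriers at M06-2X/def2-TZVP and at ωB97M-V/def2-TZVP lie 0.2 kcal/mol apart; adding the median gives 40.2 kcal/mol and leaves 0.1 kcal/mol: within the allowance. This step belongs to the 86 steps counted.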